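`N#Cc1cccc([C:2]#[N+:5][O-:8])c1.C1CC1[C:4]#[CH:7]`

The question is how the group on C4 of a terminal alkyne bears on the barrier of its addition to one nitrile oxide, and which other quantity changes along with that barrier.

The cyclopropyl member is drawn as `N#Cc1cccc([C:2]#[N+:5][O-:8])c1.C1CC1[C:4]#[CH:7]>>N#Cc1cccc(-[c:2]2[n:5][o:8][c:4](C3CC3)[cH:7]2)c1`. The dipole is the same in all four members, `N#Cc1cccc([C:2]#[N+:5][O-:8])c1`. Its carbon C2 carries a benzene ring with a cyano group in the meta position, and C2 is bonded to N5, which is bonded to O8. The alkyne end C7 carries a hydrogen atom in every member. The neighbouring alkyne carbon C4 carries the group that varies, so this group sits directly on a reacting atom and one bond away from C7.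

In all four members two bonds form, C2-C7 and O8-C4, and the reacting atoms make a ring of five atoms at the transition state. The drawn product of the cyclopropyl member is `N#Cc1cccc(-[c:2]2[cH:7][c:4](C3CC3)[o:8][n:5]2)c1`. Its new ring runs through C2, N5, O8, C4 and C7, and the group on C4 ends up on the ring carbon bonded to O8.

The alkyne partners fall into two pairs as drawn. In the ethoxy member, `[CH:7]#[C:4]OCC`, and the methoxy member, `[CH:7]#[C:4]OC`, an oxygen atom is bonded to C4. In the cyclopropyl member, `[CH:7]#[C:4]C1CC1`, and the methyl member, `[CH:7]#[C:4]C`, a carbon atom is bonded to C4, and in the first of these that carbon belongs to a three-membered ring.

The forecaster reasoned that the cyano group would make the nitrile oxide more electrophilic, so the filled orbital of the alkyne should donate into the empty orbital of the dipole. Any group that raised this orbital and pushed electron density onto C7 should lower the barrier. The forecaster thought that the oxygen lone pair of an alkoxy group would conjugate into the triple bond and strongly enrich C7, so the two alkoxy members should have the lowest barriers. The forecaster judged that the ethoxy group would be a marginally better donor than the methoxy group, so the ethoxy member should lie just below the methoxy member. The forecaster expected that the bent ring bonds of the cyclopropyl group would raise the filled orbital of the alkyne more than a methyl group would. The forecaster reasoned that the methyl group would donate weakly and leave its alkyne least activated, so the methyl member should have the highest barrier.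

The energies that answer this come from the calculation, where the level is ωB97M-V/def2-TZVP//B3LYP-D3(BJ)/def2-SVP in the gas phase, the energies are given in electronic energy and a barrier is counted from the separated molecules, unless something else is named. The blind forecast that the barriers would rise in the order the ethoxy member, the methoxy member, the cyclopropyl member and the methyl member holds as far as the calculation tells them apart: in rising order of the barrier in electronic energy above the separated molecules at ωB97M-V/def2-TZVP//B3LYP-D3(BJ)/def2-SVP in the gas phase: the ethoxy member, 13.0 kcal/mol, and the methoxy member, 13.1 kcal/mol, about the same; the cyclopropyl member, 14.2 kcal/mol, and the methyl member, 14.3 kcal/mol, about the same. The four members span a range of 1.3 kcal/mol between the lowest and the highest value of the barrier in electronic energy above the separated molecules at ωB97M-V/def2-TZVP//B3LYP-D3(BJ)/def2-SVP in the gas phase in the series. The energies from the geometry optimisation give a range of 3.3 kcal/mol between the lowest and the highest value of the barrier in electronic energy above the separated molecules at B3LYP-D3(BJ)/def2-SVP in the gas phase in the series.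

The first quantity to set beside these barriers is the reaction energy. In rising order of the reaction energy in electronic energy between the separate, relaxed molecules of the two sides at ωB97M-V/def2-TZVP//B3LYP-D3(BJ)/def2-SVP in the gas phase: the methoxy member, -96.6 kcal/mol, and the ethoxy member, -96.2 kcal/mol, about the same; the cyclopropyl member, -88.0 kcal/mol, and the methyl member, -87.3 kcal/mol, about the same. Does the reaction energy go along with the barrier here?

Among the four members, in every pair that differs in both, the lower barrier in electronic energy above the separated molecules at ωB97M-V/def2-TZVP//B3LYP-D3(BJ)/def2-SVP in the gas phase goes with the lower reaction energy between the separate, relaxed molecules of the two sides.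

The next quantity is the length of the forming O8-C4 bond. In rising order of the length of O8-C4 at the transition state: the methyl member, 2.43 Å; the cyclopropyl member, 2.47 Å; the methoxy member, 2.76 Å; the ethoxy member, 2.89 Å. And the O8-C4 distance at the transition state, does it go along with the barrier?

Among the four members, in every pair that differs in both, the lower barrier in electronic energy above the separated molecules at ωB97M-V/def2-TZVP//B3LYP-D3(BJ)/def2-SVP in the gas phase goes with the longer O8-C4 distance at the transition state.

Bond orders come next. Here by bond order is meant the Wiberg bond order in the IAO basis, at B3LYP-D3(BJ)/def2-SVP. The transition state is early in all four members. With an ethoxy group on C4, C2-C7 has made 24% of its change in bond order at the transition state of the ethoxy member, and O8-C4 has made 10% of its change in bond order. With a methyl group on C4, C2-C7 has made 22% of its change in bond order at the transition state of the methyl member, and O8-C4 has made 15% of its change in bond order. Both forming bonds taken as a pair give one figure for each member: on average the two forming bonds stand at 17% of their change in bond order at the transition state of the methoxy member, and on average the two forming bonds stand at 18% of their change in bond order at the transition state of the cyclopropyl member.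

The last quantity is how evenly the two forming bonds change. The oxygen pair shows a synchronicity of 0.57 at the transition state of the ethoxy member and a synchronicity of 0.62 at the transition state of the methoxy member. The carbon pair shows a synchronicity of 0.78 at the transition state of the cyclopropyl member and a synchronicity of 0.81 at the transition state of the methyl member.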